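The bonds to be made and broken are those between the labelled atoms of `C[C:7](=[CH2:5])[CH-:2][N+:4]#[C:6]c1ccccc1Cl>>C[C:7]1=[CH:2][N:4]=[C:6](c2ccccc2Cl)[CH2:5]1`. As drawn, from left to right, this step is a 1,5-electrocyclisation of a C-vinyl nitrile ylide. The left side is one open-chain molecule, whose reacting atoms run in the sequence C5, C7, C2, N4, C6, with C5 as a methylene end. The right side is again one molecule, a five-membered ring with one nitrogen in it, and the atoms on the two sides are the same. C6-C5 forms: this is the one new bond, and it joins the two ends of that sequence and closes the ring. No bond breaks in the sense of two atoms parting; the remaining changes in the drawing are changes of bond order between atoms that stay joined. C7-C5 drops to a single bond. C2-C7 rises to a double bond. C6-N4 is drawn triple on the left and double on the right. The left side carries a formal negative charge on C2 and a formal positive charge on N4, and the right side is drawn with no formal charges. As for what sits at the reacting atoms, C6 carries an ortho-chlorophenyl group, C7 carries a methyl group, C2 bears one hydrogen and C5 bears two. Both reaction energies are differences between the reactant and the product, each at its lowest located minimum, product side less reactant side; the class is one in which one molecule becomes another; everything here is at B3LYP-D3(BJ)/def2-SVP in the gas phase, the geometries and harmonic frequencies too. This step's reaction energy is -42.1 kcal/mol in electronic energy and -40.1 kcal/mol with zero-point energy: a correction of +2.0 kcal/mol. Every vibration keeps some energy even at absolute zero, its zero-point energy; the number of molecules stays the same, so no free motion is traded for vibration: the correction comes from vibrations that have grown stiffer or softer. Over all 14,077 computed steps in which one molecule becomes another, whatever their class, none larger than 26 non-hydrogen atoms, the middle one of the corrections is 0.0 kcal/mol; four in five stay between -0.9 kcal/mol and +1.8 kcal/mol; a step of an unknown class can go by its electronic reaction energy alone, give or take 1.8 kcal/mol. For the 99 steps counted in this class alone the correction has a median of +1.9 kcal/mol and spans +1.6 kcal/mol to +2.1 kcal/mol in four cases of five; the step told here stands inside that range. On a further step of the class the estimate of the reaction energy with zero-point energy is its electronic reaction energy plus 1.9 kcal/mol, give or take 0.3 kcal/mol, that range's farthest reach from its median; a margin here is on the correction alone, not on the reaction energy's own accuracy. Worked on this step, the rule by the count of molecules keeps -42.1 kcal/mol; computed: -40.1 kcal/mol; 2.0 kcal/mol apart, outside the count's margin of 1.8 kcal/mol. The class's rule on this step: -42.1 kcal/mol plus 1.9 kcal/mol gives -40.2 kcal/mol, 0.1 kcal/mol from the computed -40.1 kcal/mol, inside the class's margin of 0.3 kcal/mol; on this step the class's rule is the closer of the two. B3LYP-D3(BJ)/def2-SVP puts this step's electronic reaction energy too high: on the same geometries ωB97M-V/def2-TZVP gives -50.1 kcal/mol.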